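Which groups sit at the reacting atoms? In the alkyne `C[C:7]#[CH:9]`, a methyl group sits on C7 and a hydrogen on the terminal carbon C9. In the sulfenic acid `C[S:8][OH:1]`, a methyl group sits on S8, and O1, bonded to S8, carries H1. The step as drawn is `C[C:7]#[CH:9].C[S:8][OH:1]>>C/[CH:7]=[CH:9]/[S@:8](C)=[O:1]`. As drawn, from left to right, this step is a syn addition of a sulfenic acid to an alkyne over five centres, giving the vinyl sulfoxide.

Which bonds change? C7-H1 forms, C9-S8 forms and O1-H1 breaks. H1 passes from O1 to C7. C7-C9 is a triple bond in the alkyne and a double bond in the vinyl sulfoxide.

What does the product carry at its reacting atoms? C7 bears the methyl group and the former H1; C9 bears S8 and a hydrogen, with S8 drawn trans to that methyl group. O1 is drawn doubly bonded to S8, where the acid has it singly bonded, and S8 is drawn as a stereocentre.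

The geometries are those optimised in the gas phase, and a solvent model enters by single-point energies on them; each barrier stands above the separated molecules; one level serves throughout, B3LYP-D3(BJ)/def2-SVP, and the energies are electronic. The barrier of this step is 11.3 kcal/mol in the gas phase, 14.6 kcal/mol in a conductor-like polarizable continuum model of acetonitrile; that makes a shift of +3.3 kcal/mol.

In the class as counted, 338 steps, the shifts centre on a median of +3.0 kcal/mol, with eight of ten inside +2.3 kcal/mol to +3.7 kcal/mol; this step belongs to those counted and lies within that span.

Should a further step of the class come up, add 3.0 kcal/mol to its barrier in the gas phase to estimate the one in the conductor-like model of acetonitrile, plus or minus 0.7 kcal/mol, the farthest that the span runs from its median; the margin tells how well the one medium's barrier can stand in for the other's, nothing on the continuum model's accuracy. Worked through for this step, 11.3 kcal/mol plus 3.0 kcal/mol equals 14.3 kcal/mol, beside 14.6 kcal/mol computed in the conductor-like model of acetonitrile, so that 0.3 kcal/mol lies between the two, inside the margin; without the 3.0 kcal/mol of the rule the gap is 3.3 kcal/mol.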